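On seeing `COC(OC)c1cccc([C:2]2=[CH:6][C:5](=[O:4])[C:7](=[O:3])[O:1]2)c1>>COC(OC)c1cccc([C:2]([CH:6]=[C:5]=[O:4])=[O:1])c1.[C-:7]#[O+:3]` the forecaster reasoned that C7 would leave the ring with its oxygen O3. The step drawn here, read from left to right, is a loss of carbon monoxide from a furan-2,3-dione to an alpha-oxoketene.

The reactant holds a five-membered ring with two neighbouring carbonyl groups. An aryl ring stands on C2, and that aryl ring carries a dimethyl acetal group at a remote position. C7 is joined to O1, to C5 and to O3, and the drawing has O1-C7 and C7-C5 break. C6 bears the one hydrogen of the ring. On the product side O1-C2 rises to a double bond, C6-C2 drops to a single bond, C5-C6 rises to a double bond and C7-O3 rises to a triple bond. What remains is an open chain: the aryl ring, the ketone at C2, then C6, then the ketene end at C5 with O4.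

The forecaster reasoned that these two bonds to C7 would differ in nature and would not break in step. It argued that O1-C7 was an acyl-oxygen bond already polarised toward oxygen. Stretching that bond should put negative charge on O1, and the aryl ring and the C5 carbonyl group should help to carry that charge, though the forecaster was probably mistaken about the aryl ring, which is cross-conjugated and cannot take up the charge by resonance. The forecaster judged that breaking C7-C5 would pay off only once the ketene was nearly formed. The saddle point was therefore expected to show O1-C7 clearly longer than C7-C5. The forecaster thought that losing a very stable small molecule should ease the climb. It reasoned that the transition state would still have to unmake both bonds to C7 with nothing new in return, and that this cost would fix the height of the barrier. The forecaster expected a transition state roughly midway between the two sides.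

How high is the step? For the energies that come next, energies are given in electronic energy at ωB97M-V/def2-TZVP//B3LYP-D3(BJ)/def2-SVP in the gas phase, unless something else is named, and a barrier is counted from the reactant at its lowest located minimum. The calculation assigns to this loss of carbon monoxide a barrier in electronic energy above the reactant at its lowest located minimum at ωB97M-V/def2-TZVP//B3LYP-D3(BJ)/def2-SVP in the gas phase that comes to 28.4 kcal/mol. The blind forecast of 32.0 kcal/mol for the barrier in electronic energy above the reactant at its lowest located minimum at ωB97M-V/def2-TZVP//B3LYP-D3(BJ)/def2-SVP in the gas phase was 3.6 kcal/mol too high. Between the two sides of the equation stands a reaction energy in electronic energy between the separate, relaxed molecules of the two sides at ωB97M-V/def2-TZVP//B3LYP-D3(BJ)/def2-SVP in the gas phase that comes to 14.5 kcal/mol.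

How long are the ring bonds at the top of the climb? For the ring oxygen the calculation has an O1-C7 distance of 1.39 Å at the reactant end of the path and an O1-C7 distance of 2.07 Å at the transition state. The forecast of 2.00 Å for O1-C7 was 0.07 Å too short, which counts as a hit. For the link between the two carbonyl carbons the optimised path has a C7-C5 distance of 1.56 Å at the reactant end of the path and a C7-C5 distance of 2.08 Å at the transition state. The forecast of 1.80 Å for C7-C5 was 0.28 Å too short.

How far have the bonds come there? By bond order is meant the Wiberg bond order in the IAO basis, by charge the IAO charge, at B3LYP-D3(BJ)/def2-SVP. The two breaking bonds show an O1-C7 bond order of 0.25 at the transition state and a C7-C5 bond order of 0.35. The rest of the ring has an O1-C2 bond order of 1.55, a C6-C2 bond order of 1.20 and a C5-C6 bond order of 1.45. The two carbonyl groups show a C5-O4 bond order of 1.95 and a C7-O3 bond order of 2.39. For the carbon that leaves, the calculation has C7 with a charge of 0.47 e at the reactant end of the path and C7 with a charge of 0.27 e at the transition state. Its ring neighbour appears as C5 with a charge of 0.29 e at the reactant end of the path and C5 with a charge of 0.43 e at the transition state. O1-C7 has made 75% of its change in bond order, and C7-C5 has made 59% of its change in bond order. The two breaking bonds have made 67% of their change in bond order on average. The path runs in one stage. The blind forecast that the transition state would be central does not hold: the saddle point is late.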